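`o1c2cc(ccc2ccc1=O)OCCCN(C[C:8]#[CH:1])Cc1ccccc1.c1(ccc(cc1)OC)[N:9]=[N+:6]=[N-:2]`

A: The bonds to be made are C1-N2 and C8-N9, in `o1c2cc(ccc2ccc1=O)OCCCN(C[C:8]#[CH:1])Cc1ccccc1.c1(ccc(cc1)OC)[N:9]=[N+:6]=[N-:2]>>c1cccc(c1)CN(C[c:8]1[cH:1][n:2][n:6][n:9]1-c1ccc(cc1)OC)CCCOc1cc2c(ccc(o2)=O)cc1`. No bond is drawn as breaking. C1-C8, N9-N6 and N6-N2 remain, each inside the new ring.

B: What sits on the reacting atoms?

A: On the substrate, C1 carries the alkyne's hydrogen. C8 carries a methylene group bonded to a tertiary amine nitrogen, which also bears a benzyl group and a three-carbon chain ending in an aryl ether oxygen. On the anisyl azide, N9 carries the anisyl ring, N2 is the terminal nitrogen and N6 stands between them.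

B: So in the product N9, with its anisyl ring, is bonded to C8, with its side chain?

A: Yes, and N2 is bonded to C1. The product's new ring is five-membered. The drawing shows a cycloaddition of an azide to a terminal alkyne that gives the 1,5-triazole.

B: How long are C1-N2 and C8-N9 in the transition state, and which of them is the shorter?

A: C8-N9 in the transition structure, 2.22 Å, is longer than C1-N2, 2.07 Å. The finished ring has C1-N2 of length 1.36 Å at the product end and C8-N9 at 1.35 Å at the path's end.

B: What do the bond orders say at the transition state?

A: Here GFN2-xTB supplied both the charges and the Wiberg bond orders. The new bonds show C1-N2 with a bond order of 0.31 at the saddle point and C8-N9 with a bond order of 0.21. The bonds that the partners bring show C1-C8 with a bond order of 2.57, N9-N6 with a bond order of 1.45 and N6-N2 with a bond order of 2.04.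

B: Which partner gives up electrons?

A: In the calculation, the substrate has given up electron density at the transition state, and the anisyl azide has taken up electron density at the transition state.

B: How high is the step?

A: The neural network potential OrbMol v2 gave both geometries and energies. The potential aims to copy ωB97M-V with def2-TZVPD. Geometries and energies both carry a correction from a small network taught on like steps at the potential's target DFT level. For the energies, the measure is gas-phase electronic energy, from the complex of the two partners. The calculation gives a 22.8 kcal/mol barrier. The barrier is counted from a single arrangement and conformer of the partners, and a lower one is not ruled out.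

B: And the product side?

A: There the step comes to a -70.2 kcal/mol reaction energy, between the minima at either end.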